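Note to self: read the groups off `CC(C)O[C:9]1=[CH:1][C@H:4](C)[S:7](=O)(=O)[CH2:8]1` before anything else. C9 carries the oxygen of the isopropyl ether and is double-bonded to C1, which has one hydrogen and no other group. C4 is next along from C1; it carries a methyl group and a hydrogen, it is a stereocentre, and it is bonded to S7. S7 carries two doubly bonded oxygens and is joined to carbon on both sides, to C4 and to C8. C8 is a plain methylene standing between S7 and C9. Going round: C9, C1, C4, S7, C8 and back to C9, a five-membered ring with one carbon-carbon double bond, and sulfur as a sulfone inside it. The two carbons on sulfur differ as drawn: C4 has the methyl group, C8 has none. The isopropyl ether sits on neither of them. It stands on C9, one atom away from sulfur's neighbour C8.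

The reaction as drawn is `CC(C)O[C:9]1=[CH:1][C@H:4](C)[S:7](=O)(=O)[CH2:8]1>>CC(C)O[C:9](/[CH:1]=[CH:4]/C)=[CH2:8].O=[S:7]=O`. Sulfur leaves with both of its oxygens as `O=[S:7]=O`, and the carbons stay behind as the open chain `[CH2:8]=[C:9](/[CH:1]=[CH:4]/C)OC(C)C`. Two bonds break in this one step: C4-S7 and C8-S7. The ring is gone, and sulfur has gone from four neighbours to two. The carbon skeleton then has to be rewritten. C4-C1 rises to a double bond, C9-C8 rises to a double bond, and C1-C9 drops to a single bond. The chain C8, C9, C1, C4 is therefore a diene. C8 is its methylene end, C4 carries the methyl group at the other end, and the isopropyl ether stays on C9. No hydrogen changes its carbon. C4 is no longer a stereocentre, and the new double bond at C4 is drawn trans.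

Energies are electronic, at B3LYP-D3(BJ)/def2-SVP; the barrier is counted from the minimum at the reactant end of the path; each number in a solvent rests on single points at the gas-phase geometries and is set against the gas phase; 0.5 kcal/mol or less counts as about the same. The calculation gives this step a barrier of 15.9 kcal/mol in the gas phase. With the conductor-like model, acetonitrile lowers the barrier by 0.7 kcal/mol; toluene lowers it by 0.2 kcal/mol: the second counts as about the same as in the gas phase. With SMD, acetonitrile lowers the barrier by 0.6 kcal/mol; toluene lowers it by 0.3 kcal/mol: the second counts as about the same as in the gas phase. The conductor-like model and SMD lie within 0.5 kcal/mol of each other in the barrier, for each solvent. By charge is meant the IAO charge. The labelled atoms are the ring atoms as drawn, C1, C4, C8, C9 and S7: at them C4-S7 and C8-S7 break, C4-C1 and C9-C8 rise to double bonds, and C1-C9 drops to a single bond. Signs aside, the labelled atoms bear 0.53 e less charge at the transition state than at the reactant end of the path. Take 100 steps computed alike whose labelled atoms bear over 0.10 e less charge, signs aside, at the transition state: acetonitrile in the conductor-like model lowers the barrier in 31 of them, leaves it about the same in 37 and raises it in 32; this step is among the 31 with the lower barrier; in SMD acetonitrile lowers this step's barrier. With the geometries unchanged, a better level, ωB97M-V/def2-TZVP, gives this step a gas-phase barrier of 28.8 kcal/mol.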